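Student: When someone quotes the barrier of this cycloaddition, which number do they mean?

Tutor: Look at the two molecules before any number. The diene `[CH2:8]=[CH:2][C:4](=[CH2:6])F` carries a fluorine on C4, an inner carbon, and both of its ends, C8 and C6, are plain methylene groups. The partner `[CH2:3]=[C:7](Cl)C=O` has a methylene end, C3, and a carbon C7 that bears both a chlorine and the aldehyde group. The bonds C8-C3 and C6-C7 form and close a ring. C2-C4 rises to a double bond, while C8-C2, C4-C6 and C3-C7 drop to single bonds. In the product `O=C[C@:7]1(Cl)[CH2:3][CH2:8][CH:2]=[C:4](F)[CH2:6]1` C7 has four non-hydrogen neighbours, and the fluorine stands on the ring's double bond.

A forecaster who saw only the structures reasoned that the fluorine would leave the diene close to an unsubstituted one. It thought that aldehyde and chlorine should make the alkene a good acceptor. The forecaster expected the fully substituted C7 to cost something at the saddle point. For the reaction energy it reasoned that turning two pi bonds into two sigma bonds should release much energy, and it expected the lost conjugation of the alkene to trim that release.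

Now a convention is needed: the level is ωB97M-V/def2-TZVP//B3LYP-D3(BJ)/def2-SVP in the gas phase and the energies are given in electronic energy, unless something else is named; a barrier is counted from the separated molecules. For the endo saddle point, with its ring of six reacting atoms, the calculation gives a barrier of 17.2 kcal/mol in electronic energy above the separated molecules at ωB97M-V/def2-TZVP//B3LYP-D3(BJ)/def2-SVP in the gas phase. On that height, the blind forecast of 19.5 kcal/mol for the barrier in electronic energy above the separated molecules at ωB97M-V/def2-TZVP//B3LYP-D3(BJ)/def2-SVP in the gas phase was 2.3 kcal/mol too high. The far side of the step lies at a reaction energy in electronic energy between the separate, relaxed molecules of the two sides at ωB97M-V/def2-TZVP//B3LYP-D3(BJ)/def2-SVP in the gas phase that comes to -48.3 kcal/mol. The blind forecast of -36.0 kcal/mol for the reaction energy in electronic energy between the separate, relaxed molecules of the two sides at ωB97M-V/def2-TZVP//B3LYP-D3(BJ)/def2-SVP in the gas phase was 12.3 kcal/mol too high.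

That was one kind of energy, and the same saddle point has others. With the vibrations included, going from electronic energy to electronic energy with zero-point energy at B3LYP-D3(BJ)/def2-SVP in the gas phase raises the barrier, counted from the separated molecules, by 1.6 kcal/mol. The enthalpy of activation is the difference in heat content between the saddle point and the starting point, thermal energy of motion included. Here going from electronic energy to enthalpy at B3LYP-D3(BJ)/def2-SVP in the gas phase moves the barrier, counted from the separated molecules, by 0.9 kcal/mol, which counts as about the same. The free energy is another matter: going from electronic energy to free energy (harmonic, 1 atm) at B3LYP-D3(BJ)/def2-SVP in the gas phase raises the barrier, counted from the separated molecules, by 14.4 kcal/mol. Treating the low modes after Grimme, one finds a barrier of 32.2 kcal/mol in free energy (low modes after Grimme, 1 atm) above the separated molecules at ωB97M-V/def2-TZVP//B3LYP-D3(BJ)/def2-SVP in the gas phase. Changing the standard state as well leads to a barrier of 30.3 kcal/mol in free energy (low modes after Grimme, 1 M) above the separated molecules at ωB97M-V/def2-TZVP//B3LYP-D3(BJ)/def2-SVP in the gas phase.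

The last choice is the starting point of the count. The two molecules can form a complex before they react, and from there the climb is a barrier of 18.9 kcal/mol in electronic energy above the complex of the two partners at ωB97M-V/def2-TZVP//B3LYP-D3(BJ)/def2-SVP in the gas phase. In free energy that same zero yields a barrier of 21.8 kcal/mol in free energy (low modes after Grimme, 1 atm) above the complex of the two partners at ωB97M-V/def2-TZVP//B3LYP-D3(BJ)/def2-SVP in the gas phase. At the level of the geometries, counted from the complex of the two partners the barrier in electronic energy at B3LYP-D3(BJ)/def2-SVP in the gas phase is 3.1 kcal/mol higher than counted from the separated molecules. The depth of the complex is no sharp number here: in a double-zeta basis close partners borrow each other's basis functions, and that lowers both the complex and the transition state by a few kcal/mol against the separated molecules.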